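Take the step as it stands on the board: `[CH2:6]=[S+:5][O-:8].CO[CH:1]=[CH2:3]>>CO[C@@H:1]1[O:8][S:5][CH2:6][CH2:3]1`. What sits on the reacting atoms? Look at the alkene `CO[CH:1]=[CH2:3]` and you see that C1 carries a methoxy group and one hydrogen, while C3, its neighbour, is a methylene end with two hydrogens. The methoxy oxygen is bonded to C1 and to a methyl group, and it has no bond on the list of changes. Now look at the other molecule, `[CH2:6]=[S+:5][O-:8]`. C6 is a methylene end as well, drawn with a double bond to S5. S5 carries O8 and no further group, and the formal charges are drawn on this pair: plus on S5, minus on O8.

The step drawn here, read from left to right, is a 1,3-dipolar cycloaddition of a sulfine (a thiocarbonyl oxide) to an alkene.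

What has to happen between these two molecules? You can count it off the drawing. Two bonds form. The new bond C6-C3 joins the two methylene ends, and the new bond O8-C1 joins the oxygen of the sulfine to the carbon that bears the methoxy group. No bond breaks outright. C3-C1 drops to a single bond, and C6-S5 drops to a single bond. S5-O8 is drawn as a single bond on both sides of the arrow, and the formal charges on S5 and O8 are gone on the right.

What do you get? Read the product, `CO[C@@H:1]1[O:8][S:5][CH2:6][CH2:3]1`. Its ring has five members, and you can walk round it from C1 through O8, S5, C6 and C3 back to C1. C1 still carries the methoxy group and its hydrogen, and it is drawn with one definite configuration. C3 and C6 are neighbouring methylene groups in the ring, each with two hydrogens. S5 has O8 and C6 as its two neighbours and bears no group of its own. So the methoxy group stands on the ring carbon bonded to O8, and the carbon next to it, C3, bears hydrogens alone.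

And the transition state? At the saddle point the reacting atoms C6, C3, C1, O8 and S5 form a ring of five atoms, and the shape is endo.

Energies are electronic, at B3LYP-D3(BJ)/def2-SVP in the gas phase, counted from the complex of the two partners; how far a bond has come means the share made of its change in Wiberg bond order between the path's two ends. 9.4 kcal/mol is the barrier, -42.6 kcal/mol the reaction energy. The saddle point in numbers: C6-C3 2.11 Å (bond order 0.44) and O8-C1 2.61 Å (bond order 0.17). At the saddle point the two forming bonds have come 30% of their way on the mean; its class, 299 steps computed alike, has a median of 37%, with eight of ten from 33% to 39%: this step lies under the lower end of that span. Cut in two at their median reaction energy, -30.6 kcal/mol, these steps part so: the more downhill half has its saddle points at a median of 36%, the other half at 38%: in this class the bonds have come less far at the saddle points of the more downhill steps; this step is of the more downhill half. The 87 classes computed alike, cut in three by their median reaction energies: in the most downhill third (-107.9 kcal/mol to -31.5 kcal/mol) the classes' saddle points lie at a median of 27%, in the middle third at 39%, in the third at the uphill end (-9.5 kcal/mol to +39.7 kcal/mol) at 51%; this step's class, at -30.6 kcal/mol, is of the middle third; for related steps textbooks know this direction, the more downhill the earlier the saddle point, as the Hammond postulate. Within 4 points of the median of this step's class: there lie eight of ten or more of its steps, and so much a next step of the class has to allow for; less far the more downhill that next step is. The def2-SVP basis is too small for the bonds of oxidised sulfur. With the geometries unchanged, a better level, ωB97M-V/def2-TZVP, gives this step a barrier of 17.4 kcal/mol. For steps of this kind ωB97M-V/def2-TZVP puts the reaction energy about 4 kcal/mol higher than B3LYP-D3(BJ)/def2-SVP does, which would make it about -39 kcal/mol for this step. At ωB97M-V/def2-TZVP the median reaction energy for this step's class would be about -27 kcal/mol in place of -30.6 kcal/mol.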